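The bonds that have to be made and broken are read from the labelled reaction `C[C:9](=[O:6])[CH:1]=[C:5]=[O:3].C1CC1[C:4]#[CH:2]>>C[c:9]1[o:6][c:4](C2CC2)[cH:2][c:5](=[O:3])[cH:1]1`. The step drawn here, read from left to right, is a [4+2] cycloaddition of an alpha-oxoketene with an alkyne to a 4H-pyran-4-one. The left side holds two molecules. The alpha-oxoketene `C[C:9](=[O:6])[CH:1]=[C:5]=[O:3]` has its ketone oxygen O6 on C9, and C9 is joined through C1 to the ketene carbon C5, which carries O3. The alkyne `C1CC1[C:4]#[CH:2]` has a triple bond between C4 and C2, with C2 as its terminal carbon. The right side holds one molecule, `C[c:9]1[o:6][c:4](C2CC2)[cH:2][c:5](=[O:3])[cH:1]1`, whose six-membered ring runs through O6, C4, C2, C5, C1 and C9. Two bonds form, and each joins an atom of one reactant to an atom of the other: the new bonds are O6-C4 and C5-C2. O6, a carbonyl oxygen on the left, is the ring oxygen on the right. No pair of atoms bonded on the left is left unbonded on the right; what is given up in the drawing is bond order. O6-C9 drops to a single bond. C1-C5 drops to a single bond. C4-C2 drops to a double bond. C9-C1 rises to a double bond. The cyclopropyl group sits at C4 and a hydrogen atom at C2, while C9 bears the methyl group and C1 a hydrogen atom. Throughout this class two molecules become one; a reaction energy here is the product side's energy less the reactant side's, taken between the separate, relaxed molecules of the two sides; everything here is at B3LYP-D3(BJ)/def2-SVP in the gas phase, the geometries and harmonic frequencies too. For this step the calculation gives a reaction energy of -64.0 kcal/mol in electronic energy and of -58.5 kcal/mol with zero-point energy: its correction is +5.5 kcal/mol. Zero-point energy is what vibrations hold even at absolute zero; one molecule made from two has more vibrations than the two had together. Whatever the class, over 22,029 computed steps in which two molecules become one, the largest with 28 non-hydrogen atoms, the median of the corrections is +4.5 kcal/mol and four in five fall between +3.4 kcal/mol and +5.6 kcal/mol; so a step of no known class is estimated by its electronic reaction energy plus 4.5 kcal/mol, with 1.1 kcal/mol as the margin. That count is mostly of cycloadditions, though, and a whole class of any kind can lie outside its margin. Set apart as this class, 277 counted steps show a median correction of +5.6 kcal/mol, with +5.1 kcal/mol to +6.2 kcal/mol for four in five; this step lies inside that range. The finer rule puts the reaction energy with zero-point energy of a further step of the class at its electronic reaction energy plus 5.6 kcal/mol, margin 0.6 kcal/mol, that range's farthest reach from its median; such a margin covers the correction alone and says nothing of how accurate either reaction energy is. For this step the coarser estimate is -59.5 kcal/mol, the computed value -58.5 kcal/mol: 1.0 kcal/mol away, inside the coarser rule's margin of 1.1 kcal/mol. By the class's rule the estimate is -64.0 kcal/mol plus 5.6 kcal/mol, or -58.4 kcal/mol: a gap of 0.1 kcal/mol to the computed -58.5 kcal/mol, inside that rule's margin of 0.6 kcal/mol; here the class's rule comes nearer.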